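Student: What does it do to this four-membered ring closure if the hydrogen on the carbonyl carbon is swapped for a hydroxy group?

Tutor: Begin with the one change. In the hydroxy member the carbonyl partner is `O[C:5](O)=[O:2]`, in the hydrogen member it is `O[CH:5]=[O:2]`. The varied group stands on C5, an atom that takes on a new bond. The other partner, `N/[CH:8]=[CH:1]\O`, is the same in both. Written out for the hydroxy member, the reaction is `O[C:5](O)=[O:2].N/[CH:8]=[CH:1]\O>>N[C@@H:8]1[C:5](O)(O)[O:2][C@@H:1]1O`. The bond C5-C8 forms, and the bond O2-C1 forms. The reacting atoms make a ring of four at the transition state.

That leaves several things open. How high is each barrier? How far has each new bond come at the saddle point, and how evenly do the two change? Where does the step end?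

For what follows, energies are given in electronic energy at ωB97M-V/def2-TZVP//B3LYP-D3(BJ)/def2-SVP in the gas phase, unless something else is named, and a barrier is counted from the complex of the two partners. On the barriers the calculation finds that from the hydrogen member to the hydroxy member the barrier in electronic energy above the complex of the two partners at ωB97M-V/def2-TZVP//B3LYP-D3(BJ)/def2-SVP in the gas phase goes up by 8.0 kcal/mol, from 55.7 kcal/mol to 63.7 kcal/mol.

Now the transition states. The group stands on C5. The bond to ask about at once is the one between C5 and C8: in the optimised structures, C8-C5 at the transition state of the hydrogen member, 1.74 Å, and C5-C8 at the transition state of the hydroxy member, 1.75 Å, are about the same. The other new bond joins O2, the neighbour of C5, to C1, and here C1-O2 at the transition state of the hydrogen member, 2.18 Å, is shorter than O2-C1 at the transition state of the hydroxy member, 2.24 Å.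

Which of the two bonds has come further in each member? A note on terms: by bond order is meant the Wiberg bond order in the IAO basis, at B3LYP-D3(BJ)/def2-SVP. At the transition state of the hydroxy member, C5-C8 is further along than O2-C1, and C8-C5 is further along than C1-O2 at the transition state of the hydrogen member. In the hydroxy member, on average the two forming bonds stand at 43% of their change in bond order at the transition state of the hydroxy member. In the hydrogen member, on average the two forming bonds stand at 48% of their change in bond order at the transition state of the hydrogen member. As for the place of the saddle point on the path, the transition state is central in both members.

How evenly do the bonds change? By the computed measure, the synchronicity at the transition state of the hydroxy member, 0.43, is smaller than that at the transition state of the hydrogen member, 0.58.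

Where does the step end? Between the end points, the reaction energy in electronic energy between the minima at the two ends of the path at ωB97M-V/def2-TZVP//B3LYP-D3(BJ)/def2-SVP in the gas phase for the hydroxy member, 17.7 kcal/mol, is higher than that for the hydrogen member, 7.4 kcal/mol.

One more look, with the energies taken at the level of the geometries. The hydroxy member has a 69.2 kcal/mol barrier in electronic energy above the complex of the two partners at B3LYP-D3(BJ)/def2-SVP in the gas phase for the hydroxy member. The hydrogen member has a 57.9 kcal/mol barrier in electronic energy above the complex of the two partners at B3LYP-D3(BJ)/def2-SVP in the gas phase for the hydrogen member.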